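Bonds to make and break, by their labels, read off this reaction: `C[O:4][C@@H:8](C)[O:7][CH:5](C)C>>C[CH:8]=[O:7].C[O:4][CH:5](C)C`. The steps classed with this one are steps that start from one molecule, taken from two public data sets and computed anew; they share one pattern of bonds with it: a carbon-oxygen bond forms, two carbon-oxygen bonds break and a carbon-oxygen single bond becomes a double bond. For the class it counts which bonds change and which of them share an atom, nothing else in the molecule; no member has more than 10 non-hydrogen atoms.

C5-O4 has to form, C5-O7 and C8-O4 have to break, and C8-O7 rises to a double bond. The reactant is a mixed acetal of acetaldehyde, an open chain with no ring in it, and no atom on either side of the arrow carries a formal charge. C8 is the acetal carbon and a stereocentre: it bears a methyl group and one hydrogen besides O4 and O7. O4 has a methyl group as its other neighbour. O7 has C5 as its other neighbour, and C5 is the oxygen-bearing carbon of an isopropyl group, with two methyl groups and one hydrogen on it. C5-O4 shares C5 with C5-O7 and O4 with C8-O4. At the saddle point the reacting atoms C5, O4, C8 and O7 form a ring of four atoms. Out come two molecules: acetaldehyde, where C8 now bears a hydrogen, a methyl group and a double bond to O7, and O7 has no other neighbour; and methyl isopropyl ether, where O4 now stands between a methyl group and C5. C8 is no longer a stereocentre.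

One level throughout, B3LYP-D3(BJ)/def2-SVP, gas phase, geometries and harmonic frequencies included; in this class one molecule passes through the saddle point; each barrier is taken from the minimum at the reactant end of the path. Vibrations keep half a quantum each even at absolute zero: the zero-point energy; its change on the way to the saddle point goes into the barrier. This step's barrier goes from 69.5 kcal/mol in electronic energy to 66.5 kcal/mol with zero-point energy: by -3.0 kcal/mol. -2.7 kcal/mol is the median correction over 110 of the class's steps, and -3.4 kcal/mol to -1.6 kcal/mol holds four in five of them; the step told here lies inside that range. With 2.7 kcal/mol taken off, the electronic barrier met the barrier with zero-point energy within 1.1 kcal/mol in at least four of five counted steps; the same serves for a further step of the class. The rule's answer for this step is 66.8 kcal/mol, the calculated barrier 66.5 kcal/mol; they part by 0.3 kcal/mol: inside the margin.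

How often such an estimate holds was counted on some computed cases of the class; for further cases it may hold less often.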